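An allyl group sits on the nitrogen of one reactant and a methylthio group on a carbon of the other, as drawn in `C=CC[N+:1](=[CH2:4])[O-:2].CS[C:8]#[CH:9]>>C=CC[N:1]1[CH2:4][CH:9]=[C:8](SC)[O:2]1`. As drawn, from left to right, this step is a 1,3-dipolar cycloaddition of a nitrone to an alkyne. In the nitrone, N1 bears three groups: the allyl group, O2 and the methylene carbon C4. N1 carries the formal positive charge and O2 the formal negative charge. C4 is doubly bonded to N1 and bears two hydrogens and no other substituent. The allyl group is joined to N1 through its own methylene carbon, and its terminal carbon-carbon double bond lies outside the atoms that react and is drawn unchanged in the product. The alkyne is terminal: C9 bears one hydrogen, and C8 bears the sulfur of the methylthio group, so this sulfur stands directly on a reacting atom. Two bonds form between the molecules. C4-C9 joins the methylene end of the nitrone to the hydrogen-bearing alkyne carbon, and O2-C8 joins the oxygen to the sulfur-bearing carbon. The C4-N1 double bond drops to a single bond, and the C9-C8 triple bond drops to a double bond. At the transition state the reacting atoms form a ring of five atoms. The product holds a new five-membered ring and no formal charges; C8 now bears both the sulfur and O2, and C9 keeps its hydrogen on the ring double bond. Counted from the separated molecules; in this class two molecules meet at the saddle point; all at B3LYP-D3(BJ)/def2-SVP in the gas phase, the geometries and harmonic frequencies too. The energy that vibrations keep at absolute zero, the zero-point energy, differs between starting point and saddle point: that difference is added. 5.1 kcal/mol in electronic energy, 6.3 kcal/mol with zero-point energy: a correction of +1.2 kcal/mol. Over 203 counted reactions of the class: a median of +1.1 kcal/mol, +0.8 kcal/mol to +1.4 kcal/mol for four in five. Among these reactions a correction of +1.1 kcal/mol brought the electronic barrier to the one with zero-point energy, within a margin of 0.3 kcal/mol, in at least four cases in five. Here: 5.1 kcal/mol plus 1.1 kcal/mol makes 6.2 kcal/mol, against 6.3 kcal/mol computed: 0.1 kcal/mol apart, inside the margin.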